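What sits at the reacting atoms can be read straight off the drawing: `CCC(=O)CC[C@@:5](C)([CH3:3])[Se@@:7](C)=[O:9]>>CCC(=O)CC[C:5](C)=[CH2:3].C[Se:7][OH:9]`. The step drawn here, read from left to right, is a selenoxide syn elimination.

In the reactant, C5 carries four groups: Se7, the methyl carbon C3, a second methyl group with no label, and a chain of two methylene units that runs to a ketone carbonyl with an ethyl group on its other side. Se7 has three partners: C5, a methyl group of its own, and O9, drawn with a double bond to selenium. C3 holds H3, the hydrogen that changes partners. H3 passes from C3 to O9: H3-C3 breaks and H3-O9 forms. C5-Se7 breaks as well, and C3-C5 rises to a double bond. One product is the alkene `[CH2:3]=[C:5](C)CCC(=O)CC`, where C3 is a terminal methylene end and C5 keeps its methyl group and the ketone chain. The other product is `C[Se:7][OH:9]`, where Se7 holds its methyl group and a single bond to O9, and O9 carries the former H3.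

The zero of every barrier is the reactant at its lowest located minimum; a solvent model enters by single points alone, on the geometries optimised in the gas phase; the level is B3LYP-D3(BJ)/def2-SVP throughout, and the kind of energy is electronic. For this step the calculation gives a barrier of 18.9 kcal/mol in the gas phase and of 20.2 kcal/mol in a conductor-like polarizable continuum model of acetonitrile; that makes a shift of +1.3 kcal/mol. Taking the 134 counted steps of the class together, the shifts centre on a median of +2.1 kcal/mol, with eight of ten inside +0.8 kcal/mol to +3.0 kcal/mol; this step is one of the counted; it lies within that span. Where a further step of this class comes in, add 2.1 kcal/mol to its barrier in the gas phase to estimate the one in the conductor-like model of acetonitrile; that estimate has a margin of 1.3 kcal/mol, the farthest that the span runs from its median; the margin is on the shift alone, not on how true the continuum model is; the margin of this class is larger than half of its median shift (1.3 kcal/mol against 2.1 kcal/mol): in eight of ten counted steps the barrier shifts the same way, by +0.8 kcal/mol at one end and +3.0 kcal/mol at the other. With this step's own numbers the rule reads 18.9 kcal/mol plus 2.1 kcal/mol, or 21.0 kcal/mol, while the conductor-like model of acetonitrile gives 20.2 kcal/mol, and that leaves 0.8 kcal/mol, inside the margin; with nothing added the gap would be 1.3 kcal/mol. This step's gas-phase barrier is better taken from ωB97M-V/def2-TZVP, which on the same geometries gives 27.7 kcal/mol.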